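The alkene `C[C:3](C)=[CH:6]N` carries two methyl groups on C3 and an amino group on C6, the aldehyde `C[CH2:5][CH:9]=O` carries a methyl group on C5 and the carbonyl oxygen on C9, and the product as drawn is `C[C:3](C)([CH:6](N)[CH:9]=O)[CH2:5]C`. The steps of one class all share one pattern of changing bonds between the same elements; in this step two carbon-carbon bonds form, a carbon-carbon bond breaks and a carbon-carbon double bond becomes a single bond; the members are steps that start from two molecules, taken from a public data set and computed anew. The class takes in which changing bonds share an atom and leaves out all else in a structure; in size the members go up to 10 non-hydrogen atoms. C3 and C6 are the two ends of the carbon-carbon double bond; C3 bears no hydrogen and C6 bears one. C5 and C9 are neighbours in the aldehyde, with C5 a methylene carbon and C9 the carbonyl carbon, which bears one hydrogen. The C5-C9 bond breaks, and the aldehyde parts into an ethyl fragment around C5 and a formyl fragment around C9. C5 forms a new bond to C3, C9 forms a new bond to C6, and C3-C6 drops to a single bond. At the saddle point C3, C6, C9 and C5 make up a ring of four atoms. In the product C3 bears the ethyl group beside its two methyl groups, and C6 bears the formyl group beside its amino group. One level throughout, B3LYP-D3(BJ)/def2-SVP, gas phase, geometries and harmonic frequencies included; in this class two molecules meet at the saddle point; each barrier is taken from the separated molecules. Vibrations keep half a quantum each even at absolute zero: the zero-point energy; its change on the way to the saddle point goes into the barrier. For this step the calculation gives 60.8 kcal/mol in electronic energy and 62.1 kcal/mol with zero-point energy: its correction is +1.3 kcal/mol. Counted over 186 of the class's steps, the correction has a median of +0.9 kcal/mol; the middle four fifths reach from +0.1 kcal/mol to +1.5 kcal/mol; the step told here lies inside that range. With 0.9 kcal/mol added, the electronic barrier met the barrier with zero-point energy within 0.8 kcal/mol in at least four of five counted steps; the same serves for a further step of the class. Applied here the rule yields 61.7 kcal/mol, the calculation 62.1 kcal/mol; that leaves 0.4 kcal/mol, which is inside the margin.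

How often such an estimate holds was counted on some computed cases of the class; for further cases it may hold less often.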